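`CO[C:6](=[CH2:4])[O:1][CH2:3][C:2](c1ccco1)=[CH2:9]`

Let us draw the ring of atoms in which the bonds change: O1, C6, C4, C9, C2 and C3, six atoms at the saddle point, and the calculation finds them in a chair. The starting molecule is `CO[C:6](=[CH2:4])[O:1][CH2:3][C:2](c1ccco1)=[CH2:9]`. We read it from left to right. C6 carries a methoxy group, a double bond to the methylene C4, and the oxygen O1. O1 is tied to the methylene C3, C3 to C2, and C2 bears the furyl ring and a double bond to the methylene C9. The two methylene ends C4 and C9 are unbonded in the drawing.

Now the product, `CO[C:6]([CH2:4][CH2:9][C:2](c1ccco1)=[CH2:3])=[O:1]`. C4-C9 forms. O1-C3 breaks. C6-O1 rises to a double bond, and with the methoxy group still on C6 we have a methyl ester. C3-C2 rises to a double bond. C4-C6 drops to a single bond. C2-C9 drops to a single bond. The furyl ring stays on C2 throughout, untouched.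

What do we want to know? How high is the saddle point above the reactant, and how much does that number depend on the level at which we ask? Before any energy goes on the board, our convention: barriers are counted from the reactant at its lowest located minimum; unless something else is named they are given in electronic energy, in the gas phase, at B3LYP-D3(BJ)/def2-SVP. All structures, the saddle point and the minima on both sides, are optimised at B3LYP-D3(BJ)/def2-SVP; the other levels are single points on those structures.

At the geometry's own level we write down a barrier of 20.4 kcal/mol in electronic energy above the reactant at its lowest located minimum at B3LYP-D3(BJ)/def2-SVP in the gas phase. For the step as a whole the same calculation gives a reaction energy of -37.0 kcal/mol in electronic energy between the separate, relaxed molecules of the two sides at B3LYP-D3(BJ)/def2-SVP in the gas phase.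

Next we keep these structures and ask the neighbouring level, which returns a barrier of 20.3 kcal/mol in electronic energy above the reactant at its lowest located minimum at B3LYP/6-31G(d)//B3LYP-D3(BJ)/def2-SVP in the gas phase. As for the shift, set against B3LYP-D3(BJ)/def2-SVP, B3LYP/6-31G(d)//B3LYP-D3(BJ)/def2-SVP moves the barrier, counted from the reactant at its lowest located minimum, by 0.2 kcal/mol, which counts as about the same, both in electronic energy in the gas phase. Beside it on the board goes a reaction energy of -36.5 kcal/mol in electronic energy between the separate, relaxed molecules of the two sides at B3LYP/6-31G(d)//B3LYP-D3(BJ)/def2-SVP in the gas phase.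

Then the third level, where we find a barrier of 25.8 kcal/mol in electronic energy above the reactant at its lowest located minimum at ωB97X-D/def2-SVP//B3LYP-D3(BJ)/def2-SVP in the gas phase. Its companion is a reaction energy of -38.8 kcal/mol in electronic energy between the separate, relaxed molecules of the two sides at ωB97X-D/def2-SVP//B3LYP-D3(BJ)/def2-SVP in the gas phase. And for the shift, set against B3LYP-D3(BJ)/def2-SVP, ωB97X-D/def2-SVP//B3LYP-D3(BJ)/def2-SVP raises the barrier, counted from the reactant at its lowest located minimum, by 5.4 kcal/mol, both in electronic energy in the gas phase.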